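Bonds to make and break, in the step as drawn: `C/[N:4]=[C:8](\C1CC1)[CH-:6][N+:2]#[C:9]c1ccccc1Cl>>C[n:4]1[c:8](C2CC2)[cH:6][n:2][c:9]1-c1ccccc1Cl`. C9-N4 forms. No bond breaks: each pair of atoms joined in the reactant stays joined in the product. C8-N4 drops to a single bond. C6-C8 rises to a double bond. C9-N2 is drawn triple on the left and double on the right. The methyl group sits on N4, the cyclopropyl group on C8 and the chlorophenyl group on C9. The product holds a five-membered ring.

As drawn, from left to right, this step is a ring closure of a C-imidoyl nitrile ylide to an imidazole.

Now I need the height of the climb to the saddle point. Which number do I quote? How far does it move with the kind of energy? How far does it move with the level of theory? I fix my convention now: the level is ωB97M-V/def2-TZVP//B3LYP-D3(BJ)/def2-SVP in the gas phase, the energies are given in electronic energy and a barrier is counted from the reactant at its lowest located minimum, unless something else is named.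

The calculation finds a barrier of 2.2 kcal/mol at ωB97M-V/def2-TZVP//B3LYP-D3(BJ)/def2-SVP in the gas phase, in electronic energy, above the reactant at its lowest located minimum. That is my starting number, and I walk on from it one kind of energy at a time. One step on, I have a barrier of 1.8 kcal/mol at ωB97M-V/def2-TZVP//B3LYP-D3(BJ)/def2-SVP in the gas phase, in electronic energy with zero-point energy, above the reactant at its lowest located minimum.

The enthalpy of activation is the heat content of the saddle point minus that of the reactant, built from the electronic energy, the zero-point energy, the thermal terms and the pressure-volume term. For this closure I write down a barrier of 1.5 kcal/mol at ωB97M-V/def2-TZVP//B3LYP-D3(BJ)/def2-SVP in the gas phase, in enthalpy, above the reactant at its lowest located minimum.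

Then free energy. In the harmonic treatment I note a barrier of 1.8 kcal/mol at ωB97M-V/def2-TZVP//B3LYP-D3(BJ)/def2-SVP in the gas phase, in free energy (harmonic, 1 atm), above the reactant at its lowest located minimum. Treating the low modes after Grimme, I get a barrier of 2.0 kcal/mol at ωB97M-V/def2-TZVP//B3LYP-D3(BJ)/def2-SVP in the gas phase, in free energy (low modes after Grimme, 1 atm), above the reactant at its lowest located minimum.

Last among the kinds comes the standard state. The harmonic treatment now gives a barrier of 1.8 kcal/mol at ωB97M-V/def2-TZVP//B3LYP-D3(BJ)/def2-SVP in the gas phase, in free energy (harmonic, 1 M), above the reactant at its lowest located minimum. The Grimme treatment gives a barrier of 2.0 kcal/mol at ωB97M-V/def2-TZVP//B3LYP-D3(BJ)/def2-SVP in the gas phase, in free energy (low modes after Grimme, 1 M), above the reactant at its lowest located minimum.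

On to the level of theory. Keeping the structures of the saddle point and of the minima on both sides as B3LYP-D3(BJ)/def2-SVP gave them, the barrier in electronic energy above the reactant at its lowest located minimum in the gas phase is 1.8 kcal/mol at B3LYP-D3(BJ)/def2-SVP, 1.8 kcal/mol at B3LYP-D3(BJ)/def2-TZVP, 1.3 kcal/mol at PBE0-D3(BJ)/def2-TZVP and 2.2 kcal/mol at ωB97M-V/def2-TZVP. I take the shifts one at a time. In electronic energy in the gas phase, the change from B3LYP-D3(BJ)/def2-SVP to B3LYP-D3(BJ)/def2-TZVP//B3LYP-D3(BJ)/def2-SVP moves the barrier, counted from the reactant at its lowest located minimum, by 0.0 kcal/mol: the two values count as about the same. Likewise, in electronic energy in the gas phase, the change from B3LYP-D3(BJ)/def2-SVP to PBE0-D3(BJ)/def2-TZVP//B3LYP-D3(BJ)/def2-SVP moves the barrier, counted from the reactant at its lowest located minimum, by 0.5 kcal/mol: the two values count as about the same.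

Where does the step lead? The closure ends with a reaction energy of -58.7 kcal/mol at B3LYP-D3(BJ)/def2-SVP in the gas phase, in electronic energy, between the minima at the two ends of the path. The step shows a reaction energy of -66.9 kcal/mol at ωB97M-V/def2-TZVP//B3LYP-D3(BJ)/def2-SVP in the gas phase, in electronic energy, between the minima at the two ends of the path.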